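`c1cc([C@@H:6]([O:7][CH:5]=[CH2:4])[CH:9]=[CH2:8])ccn1>>c1cc(/[CH:6]=[CH:9]/[CH2:8][CH2:4][CH:5]=[O:7])ccn1`

`OC[C@H:6]([O:7][CH:5]=[CH2:4])[CH:9]=[CH2:8]>>OC/[CH:6]=[CH:9]/[CH2:8][CH2:4][CH:5]=[O:7]`

Taken from left to right as drawn, the one reaction is a Claisen-type [3,3]-sigmatropic rearrangement of an allyl vinyl or allyl aryl ether, sulfide or amine and so is the other.

The single change between the 4-pyridyl member and the hydroxymethyl member is the group on C6: a 4-pyridyl ring in the one, a hydroxymethyl group in the other. On the left-hand side of each reaction stands an ether. Its oxygen, O7, links C6 to a vinyl unit made of C5 and C4, and C6 also carries a second vinyl unit, made of C9 and C8. On the right-hand side stands an open-chain aldehyde: C5 is the aldehyde carbon, and a chain runs from it through C4 and C8 to C9, which is double-bonded to C6. In both reactions the C4-C8 bond forms, joining the two vinyl ends, and the O7-C6 bond breaks. C5-O7 rises to a double bond, and so does C6-C9. C4-C5 drops to a single bond, and so does C9-C8. The changed group sits directly on C6 on both sides: on the left-hand side on the carbon that holds O7 and C9, on the right-hand side on a carbon of the double bond to C9. In the 4-pyridyl member the ring nitrogen stands opposite the ring carbon bonded to C6; in the hydroxymethyl member the hydroxyl oxygen is one carbon away from C6.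

One definition serves both members: right-hand side less left-hand side, taken between the reactant and the product, each at its lowest located minimum; the same structures, those optimised at B3LYP-D3(BJ)/def2-SVP, are used at both levels; two reaction energies within 1.0 kcal/mol of each other are too close to call; otherwise the more negative one is named as the lower; the reaction energies compared are electronic ones, for the gas phase.

At B3LYP/def2-SVP the 4-pyridyl member shows a reaction energy of -23.5 kcal/mol, the hydroxymethyl member one of -15.7 kcal/mol; the two differ by 7.8 kcal/mol, with the 4-pyridyl member the lower.

For the reaction energy at B3LYP-D3(BJ)/def2-SVP the calculation returns -21.1 kcal/mol for the 4-pyridyl member and -14.8 kcal/mol for the hydroxymethyl member; the 4-pyridyl member's reaction energy is the lower of the two, by 6.3 kcal/mol.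

Subtracting the 4-pyridyl member's reaction energy from the hydroxymethyl member's gives the energy of a formal exchange: the hydroxymethyl member's reaction forwards, the 4-pyridyl member's backwards.

From B3LYP/def2-SVP to B3LYP-D3(BJ)/def2-SVP, +2.4 kcal/mol is the shift of the 4-pyridyl member's reaction energy and +0.9 kcal/mol that of the hydroxymethyl member's; the difference was +7.8 kcal/mol and becomes +6.3 kcal/mol: a change of 1.5 kcal/mol.

In this class, where 1,479 pairs of 1,517 reactions are counted, the median sizes are 1.5 kcal/mol for the shift of a reaction energy and 0.7 kcal/mol for the change of a difference; in eight pairs out of ten the change stays at 1.5 kcal/mol or less; for the 1,088 pairs that can be ranked at B3LYP/def2-SVP, the ranking at B3LYP-D3(BJ)/def2-SVP is the same in 931, reversed in 5 and too close to call in 152; this pair was itself counted.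

If the pair is a new one of this class, estimate the difference at B3LYP-D3(BJ)/def2-SVP by the one at B3LYP/def2-SVP; eight times out of ten the two lie within 1.5 kcal/mol; in 931 of the 1,088 ranked pairs the lower member stays the same; single reaction energies are shifted at least twice as much, 1.5 kcal/mol against 0.7 kcal/mol in the median; what is measured is the change of level, not the error of either level.

For this pair the rule is off by 1.5 kcal/mol, a miss within the 1.5 kcal/mol that covers eight pairs in ten; the 4-pyridyl member stays the lower member, at B3LYP/def2-SVP and at B3LYP-D3(BJ)/def2-SVP.

How often such an estimate holds was counted on some computed cases of the class; for further cases it may hold less often.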